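`C=CC[N+:1](=[CH2:8])[O-:9].C1CC1[CH:7]=[CH2:3]>>C=CC[N:1]1[CH2:8][C@H:7](C2CC2)[CH2:3][O:9]1`

`C=CC[N+:1](=[CH2:8])[O-:9].CC(=O)O[CH:7]=[CH2:3]>>C=CC[N:1]1[CH2:8][C@@H:7](OC(C)=O)[CH2:3][O:9]1`

One class holds both reactions shown: taken from left to right as drawn, either one is a 1,3-dipolar cycloaddition of a nitrone to an alkene.

Both reactions start from the same nitrone, `C=CC[N+:1](=[CH2:8])[O-:9]`, with its methylene carbon C8 double-bonded to N1, a positive charge on N1 and a negative charge on O9. In each reaction the nitrone meets an alkene with a double bond C7-C3, where C3 is the unsubstituted methylene end and C7 carries the one group. In the cyclopropyl member that alkene is `C1CC1[CH:7]=[CH2:3]`, and in the acetoxy member it is `CC(=O)O[CH:7]=[CH2:3]`. The right-hand side of each reaction is a single molecule, `C=CC[N:1]1[CH2:8][C@H:7](C2CC2)[CH2:3][O:9]1` for the cyclopropyl member and `C=CC[N:1]1[CH2:8][C@@H:7](OC(C)=O)[CH2:3][O:9]1` for the acetoxy member, built around a saturated ring of five atoms: N1, C8, C7, C3 and O9. The new bonds are C8-C7 and O9-C3. C8-N1 drops to a single bond, and C7-C3 drops to a single bond. The formal charges on N1 and O9 are gone. The changed group is a cyclopropyl ring joined through one of its carbons in the cyclopropyl member, and an acetoxy group joined through its single-bonded oxygen in the acetoxy member. On either side it sits directly on C7, an atom whose bonds change: an alkene carbon on the left, a ring carbon on the right.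

Neither the kind of energy nor the medium changes: each number is an electronic reaction energy in the gas phase; right-hand side less left-hand side, taken between the separate, relaxed molecules of the two sides: that is either member's reaction energy; structures are not part of the comparison: reactants and products are those optimised at B3LYP-D3(BJ)/def2-SVP for both levels; lower means more negative or less positive, and a lower member is named only where the two differ by more than 1.0 kcal/mol. The reaction energies at M06-2X/def2-TZVP are -32.0 kcal/mol (the cyclopropyl member) and -34.5 kcal/mol (the acetoxy member); the difference comes to 2.5 kcal/mol, and the lower value belongs to the acetoxy member. At ωB97M-V/def2-TZVP, -33.3 kcal/mol is computed as the reaction energy of the cyclopropyl member, -35.9 kcal/mol as that of the acetoxy member; the two differ by 2.6 kcal/mol, with the acetoxy member the lower. The difference, the acetoxy member's reaction energy less the cyclopropyl member's, is itself a reaction energy: that of a formal exchange, the acetoxy member's reaction run forwards and the cyclopropyl member's run backwards. Between M06-2X/def2-TZVP and ωB97M-V/def2-TZVP the shifts in reaction energy are -1.3 kcal/mol for the cyclopropyl member, -1.4 kcal/mol for the acetoxy member; the difference between the two changes by 0.1 kcal/mol, from -2.5 kcal/mol to -2.6 kcal/mol. In this class, where 278 pairs of 342 reactions are counted, by size, reaction energies shift by 1.5 kcal/mol in the median and differences change by 0.4 kcal/mol; eight in ten differences change by no more than 0.6 kcal/mol; ranking is possible at M06-2X/def2-TZVP for 182 pairs: at ωB97M-V/def2-TZVP the ranking comes out the same in 168, opposite in none, too close to call in 14; that count includes this pair. For a pair of the class that was not counted, estimate the difference at ωB97M-V/def2-TZVP by the one at M06-2X/def2-TZVP; eight times out of ten the two lie within 0.6 kcal/mol; of the 182 ranked pairs the ranking survives in 168; single reaction energies are shifted at least twice as much, 1.5 kcal/mol against 0.4 kcal/mol in the median; agreement between the two settings is counted; the accuracy of either level is a separate matter. In this pair the difference changes by 0.1 kcal/mol, within the rule's 0.6 kcal/mol; the ranking is the same both times: the acetoxy member lies lower at M06-2X/def2-TZVP and at ωB97M-V/def2-TZVP.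

How often such an estimate holds was counted on some computed cases of the class; for further cases it may hold less often.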